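Of bonds to be made and broken, `CC(C)(C)C[C@@:5]1([N:8](C)C)[N:1]=[N:4]1>>CC(C)(C)C[C:5][N:8](C)C.[N:1]#[N:4]` asks for two breaks: C5-N1 and C5-N4. The step drawn here, read from left to right, is a loss of dinitrogen from a diazirine to a carbene. The reactant holds a three-membered ring of C5, N1 and N4, with a double bond joining N1 and N4. C5 is the sole carbon of that ring and carries two substituents outside it. One is the amine nitrogen N8, which bears two methyl groups. The other is a neopentyl group, attached through its methylene carbon. Each ring nitrogen is bonded to C5 and to its ring partner, and carries no further substituent. The products are two separate molecules. One is dinitrogen, made up of N1 and N4, whose link is drawn as a triple bond. The other is the carbene, in which C5 is drawn with two bonds, one to N8 and one to the methylene carbon of the neopentyl group, and with no formal charge. The barriers told here are electronic energies, all at B3LYP-D3(BJ)/def2-SVP; each barrier stands above the reactant at its lowest located minimum; nothing was optimised in a solvent model: the gas-phase geometries are kept, and the energy in such a model is computed on them as they are. From a conductor-like polarizable continuum model of acetonitrile to the SMD (solvation model based on density) continuum model of acetonitrile this step's barrier goes from 14.7 kcal/mol to 15.1 kcal/mol, and the shift is +0.4 kcal/mol. With 105 steps of this class counted, the shift of the barrier has +0.6 kcal/mol as its median and +0.1 kcal/mol to +1.0 kcal/mol as the span of eight in ten; this step, itself counted, lies within that span. If a further step of this class is in question, the barrier in the SMD model of acetonitrile is estimated as the one in the conductor-like model of acetonitrile plus 0.6 kcal/mol, plus or minus 0.5 kcal/mol (so far does the span reach from its median); the margin tells how well the one model's barrier can stand in for the other's, nothing on either model's accuracy; at 0.5 kcal/mol the margin is over half of the median's 0.6 kcal/mol: the rule says which way the barrier shifts rather than how far. This step's barrier by the rule is 14.7 kcal/mol plus 0.6 kcal/mol, which is 15.3 kcal/mol, while the SMD model of acetonitrile gives 15.1 kcal/mol; the two lie 0.2 kcal/mol apart, inside the margin; without the 0.6 kcal/mol of the rule the gap is 0.4 kcal/mol.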